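Student: How close can someone get to the transition state of this ring closure just by looking at the drawn structures?

Take stock of what the forecaster could see. It had the two drawn molecules, the product, the list of bonds that change, the method and the question. It had no energy, no length and no bond order from the calculation. The reaction is `[CH2:4]=[N+:2]=[N-:1].C[C:5](C=O)=[CH2:3]>>C[C@@:5]1(C=O)[N:1]=[N:2][CH2:4][CH2:3]1`, and partner A is `[CH2:4]=[N+:2]=[N-:1]`, which bears N1, N2 and C4, and partner B is `[CH2:3]=[C:5](C)C=O`, which bears C3 and C5. In the drawing C4 is the methylene end of partner A and N1 is its terminal nitrogen, which carries the formal negative charge. In partner B, C3 is the unsubstituted methylene end of the double bond, while C5 carries both the methyl group and the aldehyde group. The new bonds are C4-C3 and N1-C5, and with them a five-membered ring closes in the product.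

Now the reasoning. The forecaster reasoned that C4 is the nucleophilic end of partner A and that C3 is the more electrophilic and more open carbon of partner B. It thought that the aldehyde group draws electron density out of the double bond, so that the filled frontier orbital of partner A should overlap well with the empty one of partner B. The reaction was therefore expected to be fairly easy for its kind. The forecaster argued that the methyl group on C5 should add some cost, and it reasoned that part of the price of bringing the partners together would already be paid in the complex. For the geometry, the forecaster expected C4-C3 to be the closer contact at the saddle point. It reasoned that the closure at N1-C5 should be delayed, since C5 becomes a quaternary centre and the nitrogen end was thought to be the weaker nucleophile. The forecaster judged that both bonds would be only partly made and that the geometry would still look like two separate fragments, so an early transition state was expected.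

Next, the calculation, beginning with the geometry. The reacting atoms form a ring of five atoms at the saddle point, with the aldehyde carbonyl group s-cis to the reacting C3-C5 double bond, and the path runs in one stage. The carbon-carbon contact comes first in our walk round that ring: the optimised saddle point has C4-C3 at 2.15 Å at the transition state. On this distance, the forecast of 2.20 Å for C4-C3 was 0.05 Å too long, which counts as a hit. The carbon-nitrogen contact is the other one, and here the structure shows N1-C5 at 2.54 Å. The forecast of 2.62 Å for N1-C5 was 0.08 Å too long, which counts as a hit.

How far along are the bonds themselves? A word on definitions: by bond order is meant the Wiberg bond order in the IAO basis, by charge the IAO charge, at B3LYP-D3(BJ)/def2-SVP. By that count C4-C3 has made 39% of its change in bond order at the transition state, and N1-C5 has made 18% of its change in bond order. The motion across the saddle point belongs to a single imaginary frequency of 417i cm-1, and of the stretching of the two forming bonds in the imaginary mode, C4-C3 makes up 79%. Concerning the position of the saddle point along the path, the blind forecast that the transition state would be early holds: the saddle point is early.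

That leaves the height of the climb. The convention is this: energies are given in free energy (harmonic, 1 atm) at ωB97M-V/def2-TZVP//B3LYP-D3(BJ)/def2-SVP in the gas phase, unless something else is named, and a barrier is counted from the complex of the two partners. The climb comes out as a barrier of 17.3 kcal/mol in free energy (harmonic, 1 atm) above the complex of the two partners at ωB97M-V/def2-TZVP//B3LYP-D3(BJ)/def2-SVP in the gas phase. For that quantity, the blind forecast of 17.5 kcal/mol for the barrier in free energy (harmonic, 1 atm) above the complex of the two partners at ωB97M-V/def2-TZVP//B3LYP-D3(BJ)/def2-SVP in the gas phase was 0.2 kcal/mol too high, which counts as a hit.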